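`Cc1cc(-c2cccc(Cl)c2)c[c:9]([N:7]=[N+:4]=[N-:6])[n:3]1`

How high is the barrier of this step, and how does the number change with the way it is quoted? The ring carbon C9 carries the azide chain N7, N4, N6, and the ring nitrogen N3 stands next to C9. On its other side, N3 is bonded to a carbon that bears the methyl group. A chlorophenyl group sits on the ring carbon opposite N3. The step as drawn is `Cc1cc(-c2cccc(Cl)c2)c[c:9]([N:7]=[N+:4]=[N-:6])[n:3]1>>Cc1cc(-c2cccc(Cl)c2)c[c:9]2[n:7][n:4][n:6][n:3]12`. As drawn, from left to right, this step is an azide-tetrazole ring closure. N3-N6 forms in this step. The product carries a five-membered ring of four nitrogens and one carbon, fused to the original ring.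

The forecaster reasoned that the methyl group beside N3 would raise the nucleophilicity of N3 and ease closure. Bending the azide and bringing N3 toward N6 should cost energy. The chlorophenyl group should have only a small effect. The forecaster expected the fused product to lie below the azide, since the stabilization of the bicyclic system should outweigh the lost azide delocalization. The methyl group should trim that gain a little.

The setting, unless another is named: electronic energy, ωB97M-V/def2-TZVP//B3LYP-D3(BJ)/def2-SVP, the gas phase, with a barrier measured from the reactant at its lowest located minimum. The calculation gives a barrier of 19.7 kcal/mol at ωB97M-V/def2-TZVP//B3LYP-D3(BJ)/def2-SVP in the gas phase, in electronic energy, above the reactant at its lowest located minimum. The blind forecast of 21.0 kcal/mol for the barrier in electronic energy above the reactant at its lowest located minimum at ωB97M-V/def2-TZVP//B3LYP-D3(BJ)/def2-SVP in the gas phase proved 1.3 kcal/mol too high, which counts as a hit.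

Zero-point energy is the first addition to the bare electronic energy, with a barrier of 19.2 kcal/mol at ωB97M-V/def2-TZVP//B3LYP-D3(BJ)/def2-SVP in the gas phase, in electronic energy with zero-point energy, above the reactant at its lowest located minimum. Enthalpy comes next, with a barrier of 18.6 kcal/mol at ωB97M-V/def2-TZVP//B3LYP-D3(BJ)/def2-SVP in the gas phase, in enthalpy, above the reactant at its lowest located minimum. Free energy in the harmonic treatment then brings a barrier of 20.3 kcal/mol at ωB97M-V/def2-TZVP//B3LYP-D3(BJ)/def2-SVP in the gas phase, in free energy (harmonic, 1 atm), above the reactant at its lowest located minimum. The treatment of low modes after Grimme places the entropy of each vibration between that of a harmonic oscillator and that of a free rotor, closer to the rotor the softer the vibration, while zero-point energy and enthalpy stay harmonic. With that treatment the step has a barrier of 19.9 kcal/mol at ωB97M-V/def2-TZVP//B3LYP-D3(BJ)/def2-SVP in the gas phase, in free energy (low modes after Grimme, 1 atm), above the reactant at its lowest located minimum. The change of standard state comes at the end of this series. The harmonic treatment stands at a barrier of 20.3 kcal/mol at ωB97M-V/def2-TZVP//B3LYP-D3(BJ)/def2-SVP in the gas phase, in free energy (harmonic, 1 M), above the reactant at its lowest located minimum, and the low-mode treatment at a barrier of 19.9 kcal/mol at ωB97M-V/def2-TZVP//B3LYP-D3(BJ)/def2-SVP in the gas phase, in free energy (low modes after Grimme, 1 M), above the reactant at its lowest located minimum.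

The functional is the next thing to vary. On the geometries optimised at B3LYP-D3(BJ)/def2-SVP, the saddle point's and those of the minima on both sides, the barrier in electronic energy above the reactant at its lowest located minimum in the gas phase comes to 19.8 kcal/mol at B3LYP-D3(BJ)/def2-SVP, 19.5 kcal/mol at PBE0-D3(BJ)/def2-TZVP, 21.3 kcal/mol at ωB97X-D/def2-TZVP and 19.7 kcal/mol at ωB97M-V/def2-TZVP. Each functional can also be set beside the level of the geometry itself. Set against B3LYP-D3(BJ)/def2-SVP, PBE0-D3(BJ)/def2-TZVP//B3LYP-D3(BJ)/def2-SVP moves the barrier, counted from the reactant at its lowest located minimum, by 0.3 kcal/mol: the two values count as about the same; both barriers are in electronic energy in the gas phase. Set against B3LYP-D3(BJ)/def2-SVP, ωB97X-D/def2-TZVP//B3LYP-D3(BJ)/def2-SVP raises the barrier, counted from the reactant at its lowest located minimum, by 1.5 kcal/mol; both barriers are in electronic energy in the gas phase.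

For the first solvent, the barrier, counted from the reactant at its lowest located minimum, falls by 1.5 kcal/mol on the way from the gas phase into a conductor-like polarizable continuum model of acetonitrile, at B3LYP-D3(BJ)/def2-SVP, in electronic energy, and the barrier, counted from the reactant at its lowest located minimum, falls by 2.3 kcal/mol on the way from the gas phase into the SMD (solvation model based on density) continuum model of acetonitrile, at B3LYP-D3(BJ)/def2-SVP, in electronic energy. For the second solvent, the barrier, counted from the reactant at its lowest located minimum, moves by 0.7 kcal/mol on the way from the gas phase into a conductor-like polarizable continuum model of toluene, at B3LYP-D3(BJ)/def2-SVP, in electronic energy: the two values count as about the same, and the barrier, counted from the reactant at its lowest located minimum, falls by 1.4 kcal/mol on the way from the gas phase into the SMD (solvation model based on density) continuum model of toluene, at B3LYP-D3(BJ)/def2-SVP, in electronic energy.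

The step leads on to the fused product. The calculation adds a -0.5 kcal/mol reaction energy at B3LYP-D3(BJ)/def2-SVP in the gas phase, in electronic energy, between the minima at the two ends of the path. The closure shows a -5.5 kcal/mol reaction energy at ωB97M-V/def2-TZVP//B3LYP-D3(BJ)/def2-SVP in the gas phase, in electronic energy, between the minima at the two ends of the path. It also shows a -5.6 kcal/mol reaction energy at ωB97M-V/def2-TZVP//B3LYP-D3(BJ)/def2-SVP in the gas phase, in electronic energy, between the reactant and the product, each at its lowest located minimum. The blind forecast of -6.0 kcal/mol for the reaction energy in electronic energy between the reactant and the product, each at its lowest located minimum at ωB97M-V/def2-TZVP//B3LYP-D3(BJ)/def2-SVP in the gas phase proved 0.4 kcal/mol too low, which counts as a hit.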